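`N#Cc1cccc([N:4]=[N+:6]=[N-:9])c1.C[C:5]#[CH:7]`

Student: When the same step is taken to other levels of theory, how high is its barrier at each one?

Tutor: Two bonds have to be made, N4-C7 and N9-C5, in `N#Cc1cccc([N:4]=[N+:6]=[N-:9])c1.C[C:5]#[CH:7]>>C[c:5]1[n:9][n:6][n:4](-c2cccc(C#N)c2)[cH:7]1`. No bond is drawn as breaking: C7-C5 and N6-N9 stay in place as bonds of the product ring. Now read the atoms off the drawing. N4 is the azide nitrogen attached to the benzene ring that carries the cyano group, and N9 is the terminal nitrogen of the azide. C7 is the alkyne carbon bearing hydrogen, and C5 is the one bearing the methyl group. The product has a ring of five atoms, and N4 keeps its benzene ring.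

The step drawn here, read from left to right, is a 1,3-dipolar cycloaddition of an azide to an alkyne.

The saddle point and the minima on both sides were optimised at B3LYP-D3(BJ)/def2-SVP in gas phase. Every other level is a single point on those optimised structures. That leaves three questions open. How high does the saddle point stand? What number does each other level give for it? And what does each level give for the whole step?

Unless the sentence names something else, read every energy as electronic energy at B3LYP-D3(BJ)/def2-SVP in the gas phase and every barrier as measured from the separated molecules. We start with the level of the geometry, where the calculation finds a barrier of 14.8 kcal/mol at B3LYP-D3(BJ)/def2-SVP in the gas phase, in electronic energy, above the separated molecules. The first single point brings a barrier of 18.1 kcal/mol at B3LYP/6-31G(d)//B3LYP-D3(BJ)/def2-SVP in the gas phase, in electronic energy, above the separated molecules. Keeping that basis set and changing the method, the next one yields a barrier of 18.9 kcal/mol at M06-2X/6-31G(d)//B3LYP-D3(BJ)/def2-SVP in the gas phase, in electronic energy, above the separated molecules. The third single point, with another method and another basis set, comes to a barrier of 20.5 kcal/mol at ωB97X-D/6-311+G(d,p)//B3LYP-D3(BJ)/def2-SVP in the gas phase, in electronic energy, above the separated molecules.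

Now the whole step, from the two reactants to the product ring. The level of the geometry has a -70.1 kcal/mol reaction energy at B3LYP-D3(BJ)/def2-SVP in the gas phase, in electronic energy, between the separate, relaxed molecules of the two sides. The first single point has a -67.0 kcal/mol reaction energy at B3LYP/6-31G(d)//B3LYP-D3(BJ)/def2-SVP in the gas phase, in electronic energy, between the separate, relaxed molecules of the two sides. The next stands at a -75.4 kcal/mol reaction energy at M06-2X/6-31G(d)//B3LYP-D3(BJ)/def2-SVP in the gas phase, in electronic energy, between the separate, relaxed molecules of the two sides. The third stands at a -71.4 kcal/mol reaction energy at ωB97X-D/6-311+G(d,p)//B3LYP-D3(BJ)/def2-SVP in the gas phase, in electronic energy, between the separate, relaxed molecules of the two sides.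

Back to the saddle point, and to your question, with each single point set against the level of the geometry. Take them in the same order. For the first, in electronic energy in the gas phase, the change from B3LYP-D3(BJ)/def2-SVP to B3LYP/6-31G(d)//B3LYP-D3(BJ)/def2-SVP raises the barrier, counted from the separated molecules, by 3.3 kcal/mol. For the next, in electronic energy in the gas phase, the change from B3LYP-D3(BJ)/def2-SVP to M06-2X/6-31G(d)//B3LYP-D3(BJ)/def2-SVP raises the barrier, counted from the separated molecules, by 4.1 kcal/mol. For the third, in electronic energy in the gas phase, the change from B3LYP-D3(BJ)/def2-SVP to ωB97X-D/6-311+G(d,p)//B3LYP-D3(BJ)/def2-SVP raises the barrier, counted from the separated molecules, by 5.7 kcal/mol.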